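The question is which bonds change in the step `C[C:6](C[N:4](C)[CH2:9]C)=[O:5]>>C[C:6]1([O:5][CH2:9]C)C[N:4]1C`, and what barrier the calculation gives for it at each of two levels. In the reactant `C[CH2:9][N:4](C)C[C:6](C)=[O:5]`, N4 is the nitrogen of a tertiary amine and carries three carbon groups: a methyl group, an ethyl group attached through its methylene carbon C9, and a methylene carbon that links it to C6. C6 is the carbon of a ketone; it carries a methyl group, the same linking methylene carbon and a double bond to O5. Neither the reactant nor the product bears a formal charge. The steps of its class are taken from two public data sets and computed anew: those in which the same pattern of bonds between the same elements forms, breaks and changes in order.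

The reacting atoms are N4, C6, O5 and C9, and the drawn structures fix what happens between them. In the reactant, N4 and C6 stand one carbon apart, and in the product they are directly joined: N4-C6 forms. C9 starts on nitrogen and ends on oxygen: C9-N4 breaks and C9-O5 forms. C6-O5 drops to a single bond. Two bonds thus form and one breaks in the same step, with the carbonyl bond reduced in order. The ethyl group stays whole, C9 keeping its methyl group and its two hydrogens, and the methyl groups on N4 and C6 take no part in the bond changes. At the saddle point, the reacting atoms form a ring of four atoms.

New in the product `C[CH2:9][O:5][C:6]1(C)C[N:4]1C` is a three-membered aziridine ring made of N4, C6 and the linking methylene carbon. In it, N4 bears a methyl group, while C6 bears a methyl group and O5, which now carries the ethyl group.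

On geometries from B3LYP-D3(BJ)/def2-SVP throughout: electronic energies in the gas phase, with barriers from the minimum at the reactant end of the path. This step's barrier is 89.1 kcal/mol at B3LYP/def2-SVP and 89.1 kcal/mol at B3LYP-D3(BJ)/def2-SVP: it moves by 0.0 kcal/mol. Among the 96 steps of its class computed alike the median move is -0.3 kcal/mol; between -1.0 kcal/mol and +0.2 kcal/mol lie eight of ten: this step lies inside that span. The class's median move, -0.3 kcal/mol, is small: what counts on a next step of this class computed alike is the allowance: the barrier at B3LYP/def2-SVP with the median added came within 0.7 kcal/mol of the barrier at B3LYP-D3(BJ)/def2-SVP in eight of ten or more of these steps. On this step itself 89.1 kcal/mol with the median added gives 88.8 kcal/mol, 0.3 kcal/mol from the 89.1 kcal/mol at B3LYP-D3(BJ)/def2-SVP: within that allowance; with nothing added the two barriers lie 0.0 kcal/mol apart; this step is one of the 96 steps counted.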